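Start at the reactant end of the path, where every bond still stands as drawn, and take the reaction as you see it on the board: `[CH:2]#[N+:1][CH2-:9].C[C:7](C1CCC1)=[CH2:4]>>C[C@@:7]1(C2CCC2)[CH2:9][N:1]=[CH:2][CH2:4]1`. Let us read the left side atom by atom. One partner is `[CH:2]#[N+:1][CH2-:9]`. You see a chain of three heavy atoms: C2 carries one hydrogen and a triple bond to N1, and N1 has a single bond to C9, a methylene end. The formal charges sit on that chain, plus on N1 and minus on C9. The other partner is `C[C:7](C1CCC1)=[CH2:4]`. Here C4 is a terminal methylene carbon with a double bond to C7, and C7 carries a methyl group and a cyclobutyl group.

As drawn, from left to right, this step is a 1,3-dipolar cycloaddition of a nitrile ylide to an alkene.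

Now read the right side, `C[C@:7]1(C2CCC2)[CH2:4][CH:2]=[N:1][CH2:9]1`. What is new there? C2-C4 forms, and C9-C7 forms. C4-C7 drops to a single bond. The drawing shows a double bond between N1 and C2. The product holds a five-membered ring with one nitrogen atom in it. You can trace that ring yourself: C7 is a ring carbon that keeps its methyl group and its cyclobutyl group, while C4 and C9 stand in the ring as methylene carbons.

Two conventions come in at this point. What follows is electronic energy at B3LYP-D3(BJ)/def2-SVP in the gas phase, with each barrier counted from the complex of the two partners, wherever nothing else is named. The bond orders are of Wiberg's kind, in the IAO basis and the charges are IAO charges.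

Now walk the path. Where does the transition state lie? The transition state lies at 34% of the stretch of the path in which the bonds change. Keep your eye on C2-C4 and C9-C7 at that point: 34% of the way along the stretch of the path in which the bonds change, the electronic energy at B3LYP-D3(BJ)/def2-SVP in the gas phase lies 11.9 kcal/mol above the complex of the two partners; C2-C4 measures 2.39 Å (bond order 0.26), C9-C7 measures 2.48 Å (0.24). How high is that saddle point? The calculation gives a barrier of 11.9 kcal/mol in electronic energy above the complex of the two partners at B3LYP-D3(BJ)/def2-SVP in the gas phase. Beside it stands a barrier of 14.2 kcal/mol in electronic energy above the complex of the two partners at ωB97M-V/def2-TZVP//B3LYP-D3(BJ)/def2-SVP in the gas phase. And how far have the forming bonds come there? The two forming bonds have made 25% of their change in bond order at the transition state, on average: by that measure (under 40% early, over 60% late) it is early; where it lies on the way, in per cent of the stretch, is another measure. The path has a single stage.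

Now go on along the path and look again at C2-C4 and C9-C7: 96% of the way along the stretch of the path in which the bonds change, the electronic energy at B3LYP-D3(BJ)/def2-SVP in the gas phase lies 47.3 kcal/mol below the complex of the two partners; C2-C4 measures 1.65 Å (bond order 0.96), C9-C7 measures 1.80 Å (0.89). From the point at 96% of that stretch the energy has 16.6 kcal/mol yet to fall to the minimum at the product end of the path. The calculation puts the step at a reaction energy that comes to -63.9 kcal/mol in electronic energy between the minima at the two ends of the path at B3LYP-D3(BJ)/def2-SVP in the gas phase. With the geometries unchanged, a better level, ωB97M-V/def2-TZVP, gives this step a reaction energy of -71.2 kcal/mol.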